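`CC(C)(C)C[C@:1]1(F)[N:4]=[N:8]1`

Bonds to break, C1-N4 and C1-N8, in this step: `CC(C)(C)C[C@:1]1(F)[N:4]=[N:8]1>>CC(C)(C)C[C:1]F.[N:4]#[N:8]`. As drawn, from left to right, this step is a loss of dinitrogen from a diazirine to a carbene.

Left side, one molecule: a three-membered ring of one carbon and two nitrogens, with a fluorine and a neopentyl group on the ring carbon. That ring carbon is C1. N4 and N8 are the ring nitrogens, double-bonded to each other and carrying nothing else. Right side, two molecules: the carbene `CC(C)(C)C[C:1]F` and dinitrogen `[N:4]#[N:8]`, the latter built from N4 and N8. No new bond joins a pair of atoms that was unbonded on the left. N4-N8 is drawn double in the ring and triple in the dinitrogen. C1 has four bonds on the left and two on the right, and on the right it has no hydrogen and no formal charge. The fluorine is bonded directly to the carbon that loses both nitrogens, and the neopentyl group reaches that carbon through its methylene.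

Energies, geometries and harmonic frequencies alike come from B3LYP-D3(BJ)/def2-SVP, gas phase; in this class one molecule becomes two; a reaction energy here is the product side's energy less the reactant side's, taken between the separate, relaxed molecules of the two sides; free energies are for ideal gases at 298.15 K, each species at 1 atm. For this step the calculation gives a reaction energy of 14.0 kcal/mol in electronic energy and of -0.6 kcal/mol in free energy: its correction is -14.6 kcal/mol. One molecule ends as two, so vibration has turned into free motion: the entropy term alone comes to -11.4 kcal/mol; zero-point energy and thermal enthalpy make up the other -3.2 kcal/mol of the correction. Over all 8,144 computed steps in which one molecule becomes two, whatever their class, none larger than 24 non-hydrogen atoms, around a median of -15.1 kcal/mol, four in five of the corrections lie from -17.1 kcal/mol to -13.3 kcal/mol; where no class is known, take 15.1 kcal/mol off the electronic reaction energy and keep a margin of 2.0 kcal/mol. The margin is too narrow for some kinds of splitting, though, which take off about 18 kcal/mol. The 107 steps counted for this class have their median correction at -14.3 kcal/mol, and four in five of the corrections lie between -14.8 kcal/mol and -12.9 kcal/mol; this step's own correction lies inside that range. Knowing the class sharpens the estimate: take 14.3 kcal/mol off the electronic reaction energy of a further step to reach the one in free energy, margin 1.4 kcal/mol (how far that range reaches from its median); neither margin says how accurate a reaction energy is at this level: each measures the spread of the correction. This step by the coarser rule: -1.1 kcal/mol, against -0.6 kcal/mol from the calculation, a gap of 0.5 kcal/mol, inside that rule's margin of 2.0 kcal/mol. Worked with the class's median, 14.0 kcal/mol less 14.3 kcal/mol comes to -0.3 kcal/mol, 0.3 kcal/mol from the computed -0.6 kcal/mol, inside the class's margin of 1.4 kcal/mol; here the class's rule comes nearer. B3LYP-D3(BJ)/def2-SVP puts this step's electronic reaction energy too high: on the same geometries ωB97M-V/def2-TZVP gives +6.8 kcal/mol.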